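Notes to self on the methoxy shift in `C[O:9]/[C:1](=[C:2](\N)C#N)[NH2:8]`. Start with what sits where. C1 carries the methoxy oxygen O9 and the amino nitrogen N8. Its neighbour C2 carries another amino group and the cyano group. C1 and C2 are drawn with a double bond between them. In the product `C[O:9][C:2](N)(C#N)[C-:1]=[NH2+:8]` the methoxy group stands on C2, which now has four single bonds. C1 is left with a formal negative charge next to a positively charged N8, and it is drawn with a double bond to that nitrogen.

So the bookkeeping is short. C2-O9 forms. C1-O9 breaks. As drawn, C1-C2 drops to a single bond and C1-N8 rises to a double bond. C1, C2 and O9 make up a ring of three atoms at the transition state, with the oxygen bridging the two carbons.

What would one expect from the structures alone? The forecaster reasoned that charge separation without a surrounding medium should be costly, and that giving up the conjugation of the starting alkene should cost further. The forecaster pictured the oxygen bridging both carbons, and it thought oxygen a poor migrating group for that role. The forecaster concluded that the barrier should be very high. The forecaster reasoned that a climb toward a costly charge-separated product should put the transition state late. On the sequence, the forecaster expected C1-O9 to stretch before C2-O9 tightens, since the oxygen should have to leave C1 before it could engage the cyano-bearing carbon. With one bridged transition state and no intermediate, the path was expected to run in one continuous stage.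

Conventions before any numbers: barriers are counted from the minimum at the reactant end of the path; unless something else is named they are given in electronic energy, in the gas phase, at B3LYP-D3(BJ)/def2-SVP. Also, by bond order is meant the Wiberg bond order in the IAO basis, by charge the IAO charge.

Now walk the path from the reactant end, watching the two distances from O9. On the way up, the calculation gives this position for the oxygen: 24% into the stretch of the path in which the bonds change, the electronic energy at B3LYP-D3(BJ)/def2-SVP in the gas phase stands at 72.0 kcal/mol above the minimum at the reactant end of the path; C2-O9 is 2.12 Å long (bond order 0.14), C1-O9 is 1.66 Å long (0.68).

Where does the top sit? The calculation places it so that the transition state lies at 34% of the stretch of the path in which the bonds change. On the position: the blind forecast that the transition state would be late does not hold: judged by how far the bond changes have come, the transition state is early.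

How high is it? The calculation gives a 74.4 kcal/mol barrier in electronic energy above the minimum at the reactant end of the path at B3LYP-D3(BJ)/def2-SVP in the gas phase. A single-point energy on the same geometry gives a 76.5 kcal/mol barrier in electronic energy above the minimum at the reactant end of the path at ωB97M-V/def2-TZVP//B3LYP-D3(BJ)/def2-SVP in the gas phase. On the height: the blind forecast of 55.0 kcal/mol for the barrier in electronic energy above the minimum at the reactant end of the path at B3LYP-D3(BJ)/def2-SVP in the gas phase came out 19.4 kcal/mol too low.

Next thing to look at is the far side of the top, where O9 has to settle on C2. According to the calculation, 76% into the stretch of the path in which the bonds change, the electronic energy at B3LYP-D3(BJ)/def2-SVP in the gas phase stands at 53.6 kcal/mol above the minimum at the reactant end of the path; C2-O9 is 1.59 Å long (bond order 0.73), C1-O9 is 2.08 Å long (0.17).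

Do the bonds change in separate episodes along the way? On the shape of the path: the blind forecast that the path would run in one stage holds: along the path the bonds change in one stage.

Which of the two bonds to O9 goes first? For the breaking bond the calculation says that C1-O9 reaches half of its change at 35% of the stretch of the path in which the bonds change, and for the forming one that C2-O9 reaches half of its change at 53% of that stretch. On the sequence: the blind forecast that C1-O9 would change before C2-O9 along the path has the numbers leaning in its favour: they put C1-O9 ahead, though not by enough on every measure for a firm call.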